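Where on its path does the saddle point lie for `CC(=O)[C:8]#[N+:2][O-:3].C1C[C:7](=[O:1])C1>>CC(=O)[C:8]1=[N:2][O:3][C:7]2(CCC2)[O:1]1`, and how does that place stand among steps of its own kind?

Let us start with the bonds. Two new bonds have to be made, C8-O1 and O3-C7, and each of them joins an atom of one partner to an atom of the other.

As drawn, from left to right, this step is a 1,3-dipolar cycloaddition of a nitrile oxide to a carbonyl group.

Now take the partners one at a time and read them as drawn. The molecule `CC(=O)[C:8]#[N+:2][O-:3]` is the nitrile oxide. Its reacting part is a chain of three atoms, C8, N2 and O3, with a triple bond between C8 and N2, a formal positive charge on N2 and a formal negative charge on O3. C8 carries an acetyl group: the carbonyl carbon of that group is bonded directly to C8, and C8 bears no hydrogen. N2 carries no group of its own beyond C8 and O3, and O3 is the end atom of the chain.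

The other partner, `[O:1]=[C:7]1CCC1`, is cyclobutanone, a four-membered ring of carbon atoms. C7 is its carbonyl carbon and O1 its carbonyl oxygen. C7 stands between two methylene groups of the ring, and it bears no hydrogen either.

Next, follow the atoms across the arrow. O1 of the ketone bonds to C8, and O3 of the nitrile oxide bonds to C7. No drawn bond breaks outright, and every atom of both partners stays in the one product. O1-C7 drops to a single bond. C8-N2, drawn triple on the left, is drawn double on the right. The formal charges on N2 and O3 are gone in the product, `CC(=O)C1=NOC2(CCC2)O1`.

In that product a ring closes through C8, N2, O3, C7 and O1. C7 now belongs to this new ring and to the four-membered carbon ring, and it holds both O1 and O3. C8 holds the acetyl group, O1 and its double bond to N2, and the acetyl group is drawn the same on both sides of the arrow.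

At the saddle point, the reacting atoms C8, N2, O3, C7 and O1 form a ring of five atoms.

At B3LYP-D3(BJ)/def2-SVP in the gas phase: electronic energies, counted from the complex of the two partners; a bond's progress is the share made of its change in Wiberg bond order between the path's two ends. 19.1 kcal/mol up to the saddle point, -20.2 kcal/mol from end to end of the path. The saddle point has C8-O1 at 1.91 Å (bond order 0.35) and O3-C7 at 2.17 Å (bond order 0.27). At the saddle point the two forming bonds have come 31% of their way on the mean; its class, 72 steps computed alike, has a median of 30%, with eight of ten from 27% to 31%: this step lies at the upper edge of that span, within a point of its end. Of these steps the half with a reaction energy of -27.9 kcal/mol or under has its saddle points at a median of 29%, the other half at 30%: within a point of each other: in this class the two halves do not part; this step is of the less downhill half. Its class beside two others computed alike, in the order of their median reaction energies; each gives that median and the median of how far the bonds have come at the saddle points: 69 steps of the kind a 1,3-dipolar cycloaddition of a nitrile oxide to a nitrile: -52.6 kcal/mol, 21%; this step's own class, 72 steps: -27.9 kcal/mol, 30%; 38 steps of the kind a [2,3] rearrangement of an allyl sulfinate to an allyl sulfone: +3.2 kcal/mol, 46%. In this step's class the bonds have come within 3 points of the class's median in eight of ten or more of the steps: so much to allow for on a next step of the class. With the geometries unchanged, a better level, ωB97M-V/def2-TZVP, gives this step a reaction energy of -28.4 kcal/mol. At ωB97M-V/def2-TZVP the median reaction energy for this step's class would be about -38 kcal/mol in place of -27.9 kcal/mol. At ωB97M-V/def2-TZVP the median reaction energy for the [2,3] rearrangement of an allyl sulfinate to an allyl sulfone would be about -11 kcal/mol in place of +3.2 kcal/mol, so over half of the steps counted for it are downhill, not uphill.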